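What can be said about the barrier of a reaction before anything is computed for the molecule itself? The question is worth putting to a case whose bookkeeping is plain. The two reactants are `C[C:7](O)=[O:9]`, a carboxylic acid, and `N[C:5](N)=[CH2:3]`, in which C5 bears two amino groups and is joined by a double bond to the methylene carbon C3. The product is `C[C@@:7]1(O)[O:9][CH2:3][C:5]1(N)N`, a ring of four atoms as drawn, made up of C7, O9, C3 and C5. Reading the drawings side by side gives the changes. C7-C5 forms and O9-C3 forms. C5-C3 drops to a single bond, and C7-O9 drops to a single bond as well. In the product C7 keeps its methyl group and its hydroxyl group, and C5 keeps both amino groups. At the saddle point the reacting atoms form a ring of four atoms.

How high is the climb to that ring? For the energies that follow, the level is ωB97M-V/def2-TZVP//B3LYP-D3(BJ)/def2-SVP in the gas phase and the energies are given in electronic energy, unless something else is named; a barrier is counted from the complex of the two partners. The calculation finds a barrier of 84.2 kcal/mol in electronic energy above the complex of the two partners at ωB97M-V/def2-TZVP//B3LYP-D3(BJ)/def2-SVP in the gas phase. Where does the four-membered product lie with respect to the pair of reactants? The path ends with a reaction energy of 20.9 kcal/mol in electronic energy between the minima at the two ends of the path at ωB97M-V/def2-TZVP//B3LYP-D3(BJ)/def2-SVP in the gas phase. As for the place of the saddle point along the path, this is an early transition state.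

With the case's own result on record, the opening question can be taken up again. What could have been drawn from related reactions alone, and by what are they related?

The class is defined by the bonds that form and change their bond order (C7-C5 and O9-C3 form, and C5-C3 and C7-O9 change their bond order), by two reactant molecules and by the RGD1 data set, computed anew at B3LYP-D3(BJ)/def2-SVP; nothing else is shared by rule. The numbers of the class are counted over 40 of the reactions of this class from the RGD1 data set that we have computed anew, each with a path of our own that joins its two ends.

Over this set the anchor is a median barrier of the class of 58.0 kcal/mol in electronic energy above the complex of the two partners. The upper end of the spread is marked by a 90th-percentile barrier of the class of 71.6 kcal/mol. How does the card do when it is asked about the present reaction? Here the class card's estimate of 57.3 kcal/mol for the barrier in electronic energy above the complex of the two partners at ωB97M-V/def2-TZVP//B3LYP-D3(BJ)/def2-SVP in the gas phase, made without this reaction, came out 26.9 kcal/mol too low. How good is such an estimate across the set itself? The test yields a mean absolute error of 12.3 kcal/mol for the card's own estimate of the barrier in electronic energy (the median of the other members), each member left out in turn, and for 5% of the members the left-out estimate lies within two kcal/mol of the calculated barrier.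

The same procedure can be applied to the geometry of the saddle point. What lengths do the two forming bonds take across the set? For the carbon-carbon bond the set has a median C7-C5 length of 1.84 Å at the transition states of the class and a 90th-percentile C7-C5 length of 2.07 Å. For the oxygen-carbon bond the available marker is a 10th-percentile O9-C3 length of 1.93 Å. Turned to the present reaction, the class card's estimate of 1.83 Å for C7-C5 at the transition state, made without this reaction, came out 0.22 Å too short. For the other bond, the class card's estimate of 2.14 Å for O9-C3 at the transition state, made without this reaction, came out 0.19 Å too long. The optimised saddle point of this reaction itself has lengths of 2.05 Å for C7-C5 and 1.95 Å for O9-C3 at the transition state.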